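A: Start with `CO[C:1]([O:2][CH2:5][C:9](Br)=[CH2:4])=[CH2:7]` as drawn. C1 carries the methoxy group and O2, and it has a double bond to the methylene end C7. O2 is joined to the methylene C5, and C5 to C9. C9 carries the bromine and has a double bond to the methylene end C4.

B: So the two ends that can meet, C7 and C4, carry only hydrogens?

A: Yes. The methoxy group and the bromine sit on the inner carbons, C1 and C9. Six atoms run in a chain from C7 through C1, O2, C5 and C9 to C4.

B: Does either substituent stand on an atom of a bond that forms or breaks?

A: C1 and C9 stand next to those bonds. C1 is joined to O2 and C7, C9 is joined to C5 and C4, and neither carbon is an end of C7-C4 or O2-C5.

B: Which bonds change, then?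

A: C7-C4 forms and O2-C5 breaks. C1-O2 rises to a double bond and C5-C9 rises to a double bond, while C7-C1 drops to a single bond and C9-C4 drops to a single bond. Written out, the step is `CO[C:1]([O:2][CH2:5][C:9](Br)=[CH2:4])=[CH2:7]>>CO[C:1](=[O:2])[CH2:7][CH2:4][C:9](Br)=[CH2:5]`, and the product is `C=C(Br)CCC(=O)OC`.

B: Where is the fork, if both routes make and break the same bonds?

A: In the shape. The reacting atoms form a ring of six atoms at the transition state, a boat on one path and a chair on the other. Both paths end at the same product.

B: What would one expect from the structures alone?

A: The forecaster reasoned that the boat would suffer from eclipsing of its two halves. It thought that the boat would also bring the terminal methylene hydrogens close to the vinyl ether part. The forecaster argued that C4 and C7 carried no substituent that could alter the usual picture. The forecaster judged that the methoxy group and the bromine would flank the ring in both shapes, and that they would act on both about equally. The forecaster expected that the chair path would have the lower barrier. The gap should be the usual one for a lightly substituted open-chain system. Energies are given in electronic energy at ωB97M-V/def2-TZVP//B3LYP-D3(BJ)/def2-SVP in the gas phase, unless something else is named, and a barrier is counted from the reactant at its lowest located minimum. The blind forecast that the chair path would have the lower barrier holds: the barrier in electronic energy above the reactant at its lowest located minimum at ωB97M-V/def2-TZVP//B3LYP-D3(BJ)/def2-SVP in the gas phase on the chair path, 25.0 kcal/mol, is lower than that on the boat path, 28.4 kcal/mol.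

B: And the size of the gap?

A: The blind forecast of 4.0 kcal/mol for the gap by which the chair path would lie below the other, both barriers taken in electronic energy above the reactant at its lowest located minimum at ωB97M-V/def2-TZVP//B3LYP-D3(BJ)/def2-SVP in the gas phase, came out 0.6 kcal/mol too large, which counts as a hit.

B: How does the difference read on its own?

A: Stated plainly, the barrier in electronic energy above the reactant at its lowest located minimum at ωB97M-V/def2-TZVP//B3LYP-D3(BJ)/def2-SVP in the gas phase of the chair path lies 3.4 kcal/mol below that of the boat path. The chair path is favoured over the boat path, of the paths computed.

B: Both paths reach one product. What of the energy of the whole step?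

A: The reaction energy in electronic energy between the separate, relaxed molecules of the two sides at ωB97M-V/def2-TZVP//B3LYP-D3(BJ)/def2-SVP in the gas phase on the boat path, -37.4 kcal/mol, and that on the chair path, -37.4 kcal/mol, are about the same.

B: Now the geometry. What do the two saddle points look like?

A: The optimised boat structure shows C7-C4 at 2.39 Å and O2-C5 at 1.78 Å at the boat transition state. The chair structure has C7-C4 at 2.34 Å and O2-C5 at 1.78 Å at the chair transition state.

B: Which distance sets the two apart?

A: C7-C4 at the chair transition state, 2.34 Å, is shorter than that bond at the boat transition state, 2.39 Å.

B: And how far have the bonds come on each path?

A: Bond orders are Wiberg bond orders in the IAO basis, at B3LYP-D3(BJ)/def2-SVP. The two paths are about the same in the O2-C5 distance, the mean share of their change in bond order that the two forming and breaking bonds have made and the synchronicity, all at the transition state. The transition state is early in both paths.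

B: Is there a second pair of barriers to set beside the first?

A: The barrier in electronic energy above the reactant at its lowest located minimum at B3LYP-D3(BJ)/def2-SVP in the gas phase on the boat path, 23.1 kcal/mol, is higher than that on the chair path, 21.1 kcal/mol.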